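The single change sits in the amine: `CC(C)CN` carries an isopropyl group on the methylene carbon bonded to nitrogen, and `CC(C)CCN` carries an isobutyl group on that same methylene carbon. The partner `CC(C)=[O+][O-]` serves in both. The isopropyl member is drawn as `C[C:4](C)=[O+:8][O-:6].CC(C)C[NH2:9]>>CC(C)C[NH:9][C:4](C)(C)[O:8][OH:6]`, and the isobutyl member differs from it in the chain on N9 alone. Reading the drawing, C4-N9 forms, N9-H9 breaks, O6-H9 forms, and C4-O8 drops to a single bond. H9 leaves N9 and ends on O6, while O8 stays between C4 and O6.

Where does the varied group stand relative to these atoms? The change is further off: no atom of the varied group forms or breaks a bond, and none is bonded to a reacting atom. Two things have to be known about it. Does it reach the barrier at all? And does it reach the bonds at the transition state?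

The barrier comes first, and with it the terms on which it is given: unless something else is named, barriers are counted from the separated molecules and given in electronic energy, in the gas phase, at ωB97M-V/def2-TZVP//B3LYP-D3(BJ)/def2-SVP. Setting the two amines against each other, from the isobutyl member to the isopropyl member the barrier in electronic energy above the separated molecules at ωB97M-V/def2-TZVP//B3LYP-D3(BJ)/def2-SVP in the gas phase goes up by 1.6 kcal/mol, from -7.0 kcal/mol to -5.4 kcal/mol.

That number leaves open what each saddle point looks like. The measure of how far a bond has come needs defining too: bond orders are Wiberg bond orders in the IAO basis, at B3LYP-D3(BJ)/def2-SVP. The chain hangs on N9, and two of the changing bonds meet at that atom. Which of them has moved further? Here C4-N9 is further along than N9-H9 at the transition state of the isobutyl member, and C4-N9 is further along than N9-H9 at the transition state of the isopropyl member.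

Then H9, which has to leave one atom and arrive on another. Do N9-H9 and O6-H9 change at one pace? In this transfer, N9-H9 and O6-H9 are about equally far along at the transition state of the isobutyl member, and at the transition state of the isopropyl member, N9-H9 and O6-H9 are about equally far along. That leaves the two new bonds, C4-N9 and O6-H9. Which has come further? Here at the transition state of the isobutyl member, C4-N9 is further along than O6-H9, and at the transition state of the isopropyl member, O6-H9 is less advanced than C4-N9.

Those are statements within each member, and a sceptic still has to set the members against each other, bond by bond. The two members are about the same in the mean share of their change in bond order that the three forming and breaking bonds have made, the share of its change in bond order that C4-N9 has made, the share of its change in bond order that O6-H9 has made, the share of its change in bond order that N9-H9 has made and the synchronicity, all at the transition state. Where on the path do the saddle points stand? The transition state is early in both members.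

What remains is the end of the step, the products `CC(C)C[NH:9][C:4](C)(C)[O:8][OH:6]` and `CC(C)CC[NH:9][C:4](C)(C)[O:8][OH:6]`, each with C4-N9 in place and the former H9 on O6. How do they stand in energy against their starting molecules? The reaction energy in electronic energy between the separate, relaxed molecules of the two sides at ωB97M-V/def2-TZVP//B3LYP-D3(BJ)/def2-SVP in the gas phase for the isobutyl member, -44.4 kcal/mol, and that for the isopropyl member, -43.8 kcal/mol, are about the same.

One check remains: what do the two barriers look like at the level of the geometries? The barrier in electronic energy above the separated molecules at B3LYP-D3(BJ)/def2-SVP in the gas phase for the isobutyl member, -10.9 kcal/mol, is lower than that for the isopropyl member, -8.9 kcal/mol.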